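The forecaster's opening look fell on this drawing: `CS[C@@]1(C)C[C@H:1]2[CH:4]=[CH:8][C@@H:3]1[N:9]=[N:6]2>>CS[C@@]1(C)C[CH:1]=[CH:4][CH:8]=[CH:3]1.[N:6]#[N:9]`. The forecaster thought of a bridged azo compound that would expel dinitrogen. The step drawn here, read from left to right, is a retro-Diels-Alder loss of dinitrogen from the bicyclic adduct of an azine and an alkene.

What can be read off the drawing alone? C1 and C3 are the bridgeheads, and three bridges run between them. One is the azo unit, with N6 on C1 and N9 on C3. One is the alkene, C4 and C8. The third holds a methylene group next to C1 and a quaternary carbon next to C3, and that carbon bears a methyl group and a methylthio group. C1-N6 and N9-C3 break, and the two nitrogens leave as dinitrogen. C1-C4 and C3-C8 rise to double bonds and N6-N9 to a triple bond, while C8-C4 drops to a single bond. What stays behind is a six-membered carbon ring.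

What should this change cost, and what should its saddle point look like? The forecaster reasoned that dinitrogen would be an exceptionally stable product. It reasoned that the alkene bridge should lower the barrier through conjugation in the developing diene. The forecaster expected a strongly exothermic fragmentation. The forecaster concluded that the transition state would resemble the reactant and be early. The two carbon-nitrogen distances should then be only moderately stretched. The forecaster judged the groups on the saturated bridge to be remote from the breaking bonds. It expected a slight asymmetry, with N9-C3 a touch longer than C1-N6.

Now the calculation, with its convention stated: here the level is ωB97M-V/def2-TZVP//B3LYP-D3(BJ)/def2-SVP in the gas phase, energies are told in free energy (harmonic, 1 atm) and a barrier is measured from the reactant at its lowest located minimum, save where something else is named. How much energy does the whole change set free? The calculation arrives at a reaction energy that comes to -55.5 kcal/mol in free energy (harmonic, 1 atm) between the separate, relaxed molecules of the two sides at ωB97M-V/def2-TZVP//B3LYP-D3(BJ)/def2-SVP in the gas phase. How high is the pass on the way there, and how much does the answer depend on the method? With the saddle point and the minima on both sides kept as optimised at B3LYP-D3(BJ)/def2-SVP, the barrier in free energy (harmonic, 1 atm) above the reactant at its lowest located minimum in the gas phase comes to 4.7 kcal/mol at B3LYP-D3(BJ)/def2-SVP, 3.4 kcal/mol at B3LYP-D3(BJ)/def2-TZVP, 6.5 kcal/mol at M06-2X/6-311+G(d,p), 8.0 kcal/mol at PBE0-D3(BJ)/def2-SVP and 8.0 kcal/mol at ωB97M-V/def2-TZVP. The blind forecast of 23.0 kcal/mol for the barrier in free energy (harmonic, 1 atm) above the reactant at its lowest located minimum at ωB97M-V/def2-TZVP//B3LYP-D3(BJ)/def2-SVP in the gas phase proved 15.0 kcal/mol too high.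

A barrier says nothing of shape, so the geometry has to be asked about next. What kind of point is the saddle? It carries a single imaginary frequency of 492i cm-1. Is there one motion or several? The path runs in one stage, and along the path N9-C3 and C1-N6 change together.

Each carbon-nitrogen bond needs checking on its own. The reactant has C1-N6 measuring 1.53 Å at the reactant end of the path, and the saddle point has C1-N6 measuring 1.78 Å at the transition state. The forecast of 2.13 Å for C1-N6 proved 0.35 Å too long. The other bond opens with N9-C3 measuring 1.53 Å at the reactant end of the path and reaches N9-C3 measuring 1.82 Å at the transition state. The forecast of 2.18 Å for N9-C3 proved 0.36 Å too long. Set side by side, C1-N6 at the transition state, 1.78 Å, is shorter than N9-C3, 1.82 Å. Which of them carries the motion? C1-N6 makes up 51% of the stretching of the two breaking bonds in the imaginary mode, and N9-C3 makes up 49% of the stretching of the two breaking bonds in the imaginary mode.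

Lengths leave open how much bonding has gone. Charges are IAO charges and bond orders are Wiberg bond orders in the IAO basis, at B3LYP-D3(BJ)/def2-SVP. The breaking bonds stand at a bond order of 0.62 for C1-N6 at the transition state and a bond order of 0.60 for N9-C3. The carbon frame shows a bond order of 1.22 for C1-C4, a bond order of 1.23 for C3-C8 and a bond order of 1.61 for C8-C4. The nitrogen pair shows a bond order of 2.29 for N6-N9.

Where on the path does that put the saddle point? C1-N6 has made 32% of its change in bond order, and N9-C3 has made 35% of its change in bond order. The two breaking bonds have made 33% of their change in bond order on average, and at the transition state, N9-C3 and C1-N6 are about equally far along. The blind forecast that the transition state would be early holds: the transition state is early.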